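Bonds to make in `Clc1ccc(/[CH:3]=[S+:1]/[O-:2])cc1.Cl[C:8]#[CH:6]>>Clc1ccc([C@H:3]2[S:1][O:2][C:8](Cl)=[CH:6]2)cc1`: C3-C6 and O2-C8. No bond breaks outright. C3-S1 drops to a single bond, and C6-C8 goes from triple to double. Who sits where: C3 carries the chlorophenyl ring and one hydrogen, S1 the formal plus charge, O2 the formal minus charge. On the alkyne, C8 bears the chlorine and C6 bears the hydrogen. So O2 ends up on the chlorine-bearing carbon and C3 on the hydrogen-bearing one. The product has a five-membered ring running C3, S1, O2, C8, C6, and S1 is bonded to both C3 and O2 on each side of the arrow.

The step drawn here, read from left to right, is a 1,3-dipolar cycloaddition of a sulfine (a thiocarbonyl oxide) to an alkyne.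

At the saddle point the reacting atoms, C3, S1, O2, C8 and C6, form a ring of five atoms. That saddle point and the minima on both sides were optimised at B3LYP-D3(BJ)/def2-SVP. Every other level in these notes is a single point on those geometries, with nothing reoptimised.

What I want to pin down: how high is the barrier at each level, what separates the two sides in energy, and how far does each level sit from the geometry's own?

Unless something else is named, an energy here is an electronic energy at B3LYP-D3(BJ)/def2-SVP in the gas phase, and a barrier is counted from the separated molecules. For the step as drawn, the calculation gives a barrier in electronic energy above the separated molecules at B3LYP-D3(BJ)/def2-SVP in the gas phase that comes to 11.0 kcal/mol. The product side is reached with a -66.5 kcal/mol reaction energy in electronic energy between the separate, relaxed molecules of the two sides at B3LYP-D3(BJ)/def2-SVP in the gas phase.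

Now ωB97M-V/def2-TZVP, as a single point. What does the step cost here? The computed answer is a barrier in electronic energy above the separated molecules at ωB97M-V/def2-TZVP//B3LYP-D3(BJ)/def2-SVP in the gas phase that comes to 19.4 kcal/mol. Across the whole step there is a -57.7 kcal/mol reaction energy in electronic energy between the separate, relaxed molecules of the two sides at ωB97M-V/def2-TZVP//B3LYP-D3(BJ)/def2-SVP in the gas phase. Next, the shift for my notes. In electronic energy in the gas phase, the change from B3LYP-D3(BJ)/def2-SVP to ωB97M-V/def2-TZVP//B3LYP-D3(BJ)/def2-SVP raises the barrier, counted from the separated molecules, by 8.4 kcal/mol.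

Then ωB97X-D/def2-TZVP, again a single point, with the same three entries to fill in. For the climb, I write down a barrier in electronic energy above the separated molecules at ωB97X-D/def2-TZVP//B3LYP-D3(BJ)/def2-SVP in the gas phase that comes to 22.1 kcal/mol. Between reactants and product, the calculation finds a -54.9 kcal/mol reaction energy in electronic energy between the separate, relaxed molecules of the two sides at ωB97X-D/def2-TZVP//B3LYP-D3(BJ)/def2-SVP in the gas phase. One entry remains. In electronic energy in the gas phase, the change from B3LYP-D3(BJ)/def2-SVP to ωB97X-D/def2-TZVP//B3LYP-D3(BJ)/def2-SVP raises the barrier, counted from the separated molecules, by 11.1 kcal/mol.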